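The ring of atoms in which the bonds change is read from the reaction as drawn, `CS(=O)(=O)[C:6]([CH:8]=[CH2:7])=[CH2:9].Fc1cccc([CH:3]=[O:1])c1>>CS(=O)(=O)[C:6]1=[CH:8][CH2:7][O:1][C@H:3](c2cccc(F)c2)[CH2:9]1`. The step drawn here, read from left to right, is a hetero-Diels-Alder reaction of a diene with a heterodienophile. The diene carries the methylsulfonyl group on C6. That carbon is joined to the methylene end C9 by a double bond and to C8 by a single bond, and C8 is double-bonded to the second methylene end, C7. In the aldehyde, C3 bears the fluorophenyl ring and is double-bonded to O1. At the saddle point, which is endo, the reacting atoms C9, C6, C8, C7, O1 and C3 form a ring of six atoms. Two bonds form: C9-C3 and C7-O1. C6-C8 rises to a double bond. C9-C6 drops to a single bond, C8-C7 drops to a single bond, and C3-O1 drops to a single bond. In the product, C3 carries the fluorophenyl ring and O1 is bonded to C7, while the methylsulfonyl group stays on C6.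

Two questions are open. How high does the saddle point lie above the two separated molecules? How far does that number differ from one level to another? The saddle point and the minima on both sides were optimised at B3LYP-D3(BJ)/def2-SVP, and every other level is a single point on those structures. Once energies enter, unless the sentence names something else, read every energy as electronic energy at B3LYP-D3(BJ)/def2-SVP in the gas phase and every barrier as measured from the separated molecules. On the optimised structures, the calculation gives a 16.0 kcal/mol barrier above the separated molecules, in electronic energy at B3LYP-D3(BJ)/def2-SVP in the gas phase. For the whole step there is a -27.6 kcal/mol reaction energy between the separate, relaxed molecules of the two sides, in electronic energy at B3LYP-D3(BJ)/def2-SVP in the gas phase.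

The next level to take is B3LYP/6-31G(d). On the same geometries, the calculation yields a 29.4 kcal/mol barrier above the separated molecules, in electronic energy at B3LYP/6-31G(d)//B3LYP-D3(BJ)/def2-SVP in the gas phase. In electronic energy in the gas phase, the change from B3LYP-D3(BJ)/def2-SVP to B3LYP/6-31G(d)//B3LYP-D3(BJ)/def2-SVP raises the barrier, counted from the separated molecules, by 13.4 kcal/mol. The whole step comes out with a -18.0 kcal/mol reaction energy between the separate, relaxed molecules of the two sides, in electronic energy at B3LYP/6-31G(d)//B3LYP-D3(BJ)/def2-SVP in the gas phase.

What does PBE0-D3(BJ)/def2-TZVP give for the same structures? On those geometries the answer is an 18.5 kcal/mol barrier above the separated molecules, in electronic energy at PBE0-D3(BJ)/def2-TZVP//B3LYP-D3(BJ)/def2-SVP in the gas phase. In electronic energy in the gas phase, the change from B3LYP-D3(BJ)/def2-SVP to PBE0-D3(BJ)/def2-TZVP//B3LYP-D3(BJ)/def2-SVP raises the barrier, counted from the separated molecules, by 2.5 kcal/mol. Across the step stands a -30.8 kcal/mol reaction energy between the separate, relaxed molecules of the two sides, in electronic energy at PBE0-D3(BJ)/def2-TZVP//B3LYP-D3(BJ)/def2-SVP in the gas phase.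

The same two questions go to M06-2X/def2-TZVP. Here the saddle point has a 22.7 kcal/mol barrier above the separated molecules, in electronic energy at M06-2X/def2-TZVP//B3LYP-D3(BJ)/def2-SVP in the gas phase. In electronic energy in the gas phase, the change from B3LYP-D3(BJ)/def2-SVP to M06-2X/def2-TZVP//B3LYP-D3(BJ)/def2-SVP raises the barrier, counted from the separated molecules, by 6.7 kcal/mol. The two sides of the step are separated by a -28.1 kcal/mol reaction energy between the separate, relaxed molecules of the two sides, in electronic energy at M06-2X/def2-TZVP//B3LYP-D3(BJ)/def2-SVP in the gas phase.

The remaining level is ωB97X-D/def2-TZVP. For the whole step it returns a -26.6 kcal/mol reaction energy between the separate, relaxed molecules of the two sides, in electronic energy at ωB97X-D/def2-TZVP//B3LYP-D3(BJ)/def2-SVP in the gas phase. For the saddle point, the same geometries yield a 25.4 kcal/mol barrier above the separated molecules, in electronic energy at ωB97X-D/def2-TZVP//B3LYP-D3(BJ)/def2-SVP in the gas phase. In electronic energy in the gas phase, the change from B3LYP-D3(BJ)/def2-SVP to ωB97X-D/def2-TZVP//B3LYP-D3(BJ)/def2-SVP raises the barrier, counted from the separated molecules, by 9.4 kcal/mol.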